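In `CS[Si:2]C.C1CC1[SiH3:6]>>CS[Si@@H:2](C)[SiH2:6]C1CC1` I count three bonds to track. Si2-Si6 forms. Si2-H6 forms. Si6-H6 breaks. The step drawn here, read from left to right, is an insertion of a silylene into the Si-H bond of a hydrosilane. The silylene in this step bears a group bonded through sulfur on its silicon.

Now I sort the two molecules. Partner A is `C[Si:2]SC`, which bears Si2, and partner B is `[SiH3:6]C1CC1`, which bears H6 and Si6. Si2 carries a methyl group and a sulfur, and that sulfur carries a methyl group of its own. Si2 has no hydrogen as drawn. Partner B carries a three-membered carbon ring. Si6 bears that ring, H6 and two further hydrogens. In the product, Si2 holds four groups: methyl, sulfur, the former H6 and Si6.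

I write down what is open. How long are the three bonds at the saddle point? How far has each changed there? Which way does charge go? What does it cost to bend the partners? I take these in turn.

At the transition state I find Si2-Si6 at 2.45 Å and Si2-H6 at 1.70 Å and Si6-H6 at 1.71 Å at the transition state. I want the ends of the path beside those lengths. The calculation has an Si6-H6 distance of 1.51 Å at the reactant end of the path, then an Si2-Si6 distance of 2.35 Å at the product end of the path and an Si2-H6 distance of 1.49 Å.

For progress I need a scale. Here the charges are IAO charges and the bond orders are of Wiberg's kind, in the IAO basis, at B3LYP-D3(BJ)/def2-SVP. The three bonds stand at an Si2-Si6 bond order of 0.57 at the transition state, an Si2-H6 bond order of 0.56 and an Si6-H6 bond order of 0.39. On average the three forming and breaking bonds stand at 55% of their change in bond order. This is a central transition state. The path has a single stage.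

Which way does charge go between the partners? Partner B has given up 0.12 e of charge at the transition state, and partner A has taken up 0.12 e of charge at the transition state. On H6 itself I compare two points: the structure has a charge of -0.14 e on H6 at the reactant end of the path and a charge of -0.07 e on H6 at the transition state.

Now I turn to energy. The level is ωB97M-V/def2-TZVP//B3LYP-D3(BJ)/def2-SVP in the gas phase, the energies are given in electronic energy and a barrier is counted from the separated molecules, unless something else is named. What does it cost to bend each partner into its shape at the saddle point? The electronic distortion energy of partner A at B3LYP-D3(BJ)/def2-SVP in the gas phase, 9.7 kcal/mol, is smaller than that of partner B, 18.8 kcal/mol. And what comes back once the two bent partners meet? The calculation gives an electronic interaction energy of -21.0 kcal/mol between the two distorted partners at the transition state at B3LYP-D3(BJ)/def2-SVP in the gas phase. The 9.7 kcal/mol of electronic energy to distort partner A, the 18.8 kcal/mol of electronic energy to distort partner B and the electronic interaction energy of -21.0 kcal/mol between them add up to the barrier of 7.5 kcal/mol in electronic energy above the separated molecules at B3LYP-D3(BJ)/def2-SVP in the gas phase.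

How high is the barrier, then? I land on a barrier of 7.3 kcal/mol at ωB97M-V/def2-TZVP//B3LYP-D3(BJ)/def2-SVP in the gas phase, in electronic energy, above the separated molecules. Where does the step end? It ends with a reaction energy of -37.1 kcal/mol at ωB97M-V/def2-TZVP//B3LYP-D3(BJ)/def2-SVP in the gas phase, in electronic energy, between the separate, relaxed molecules of the two sides.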